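`COC(OC)[C:7](=[O:6])[CH:5]=[C:1]=[O:8].C[C:4]#[C:2]C`

In the acyl ketene, the terminal carbon C1 carries the oxygen O8 and is joined to C5, a carbon bearing one hydrogen. C5 is joined in turn to the carbonyl carbon C7, which holds O6 and a carbon with two methoxy groups. In the alkyne, C2 and C4 each bear one methyl group. The step as drawn is `COC(OC)[C:7](=[O:6])[CH:5]=[C:1]=[O:8].C[C:4]#[C:2]C>>COC(OC)[c:7]1[o:6][c:4](C)[c:2](C)[c:1](=[O:8])[cH:5]1`. The step drawn here, read from left to right, is a [4+2] cycloaddition of an alpha-oxoketene with an alkyne to a 4H-pyran-4-one. Two bonds form, O6-C4 and C1-C2, and these are the only bonds drawn as new. In the drawn product, O6-C7 and C5-C1 each drop to a single bond, C2-C4 drops from a triple to a double bond, and C7-C5 gains double-bond character. The product contains a six-membered ring, with O8 as the oxygen of its ring carbonyl.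

How high should the climb be, and how far down should the path end? The forecaster reasoned that an alkyne would be a poorer partner than an alkene, since its pi bond would be tighter and a linear unit would have to bend. The forecaster judged that this would set the height of the barrier. The reaction should run downhill, since a cumulene and an alkyne with high-energy pi systems would give a ring with two new sigma bonds. The ring oxygen's lone pair would also be expected to conjugate with the enone array of the product.

Barriers are counted from the complex of the two partners; unless something else is named they are given in electronic energy, in the gas phase, at ωB97M-V/def2-TZVP//B3LYP-D3(BJ)/def2-SVP. From the complex, the step has a 27.5 kcal/mol barrier in electronic energy above the complex of the two partners at ωB97M-V/def2-TZVP//B3LYP-D3(BJ)/def2-SVP in the gas phase. The blind forecast of 23.0 kcal/mol for the barrier in electronic energy above the complex of the two partners at ωB97M-V/def2-TZVP//B3LYP-D3(BJ)/def2-SVP in the gas phase was 4.5 kcal/mol too low.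

The first correction brings a 27.7 kcal/mol barrier in electronic energy with zero-point energy above the complex of the two partners at ωB97M-V/def2-TZVP//B3LYP-D3(BJ)/def2-SVP in the gas phase. Going from electronic energy to electronic energy with zero-point energy at B3LYP-D3(BJ)/def2-SVP in the gas phase moves the barrier, counted from the complex of the two partners, by 0.2 kcal/mol, which counts as about the same. The enthalpy of activation is the heat content of the saddle point minus that of the starting complex, with vibrational energy counted in. For this saddle point the calculation gives a 26.6 kcal/mol barrier in enthalpy above the complex of the two partners at ωB97M-V/def2-TZVP//B3LYP-D3(BJ)/def2-SVP in the gas phase. Going from electronic energy to enthalpy at B3LYP-D3(BJ)/def2-SVP in the gas phase moves the barrier, counted from the complex of the two partners, by 0.9 kcal/mol, which counts as about the same. The step then has a 30.2 kcal/mol barrier in free energy (harmonic, 1 atm) above the complex of the two partners at ωB97M-V/def2-TZVP//B3LYP-D3(BJ)/def2-SVP in the gas phase. Going from electronic energy to free energy (harmonic, 1 atm) at B3LYP-D3(BJ)/def2-SVP in the gas phase raises the barrier, counted from the complex of the two partners, by 2.7 kcal/mol. The treatment of low modes leads to a 29.3 kcal/mol barrier in free energy (low modes after Grimme, 1 atm) above the complex of the two partners at ωB97M-V/def2-TZVP//B3LYP-D3(BJ)/def2-SVP in the gas phase. Going from electronic energy to free energy (low modes after Grimme, 1 atm) at B3LYP-D3(BJ)/def2-SVP in the gas phase raises the barrier, counted from the complex of the two partners, by 1.8 kcal/mol. A change of standard state leads to a 30.2 kcal/mol barrier in free energy (harmonic, 1 M) above the complex of the two partners at ωB97M-V/def2-TZVP//B3LYP-D3(BJ)/def2-SVP in the gas phase. With the low modes treated as before, the same change leads to a 29.3 kcal/mol barrier in free energy (low modes after Grimme, 1 M) above the complex of the two partners at ωB97M-V/def2-TZVP//B3LYP-D3(BJ)/def2-SVP in the gas phase.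

The remaining comparison concerns the method applied to unchanged structures. Keeping the structures of the saddle point and of the minima on both sides as B3LYP-D3(BJ)/def2-SVP gave them, the barrier in electronic energy above the complex of the two partners in the gas phase is 21.6 kcal/mol at B3LYP-D3(BJ)/def2-SVP, 20.4 kcal/mol at B3LYP-D3(BJ)/6-31G(d), 27.9 kcal/mol at M06-2X/6-311+G(d,p), 25.8 kcal/mol at M06-2X/6-31G(d) and 27.5 kcal/mol at ωB97M-V/def2-TZVP. In electronic energy in the gas phase, the change from B3LYP-D3(BJ)/def2-SVP to B3LYP-D3(BJ)/6-31G(d)//B3LYP-D3(BJ)/def2-SVP lowers the barrier, counted from the complex of the two partners, by 1.2 kcal/mol. In electronic energy in the gas phase, the change from B3LYP-D3(BJ)/def2-SVP to M06-2X/6-31G(d)//B3LYP-D3(BJ)/def2-SVP raises the barrier, counted from the complex of the two partners, by 4.2 kcal/mol. In electronic energy in the gas phase, the change from B3LYP-D3(BJ)/def2-SVP to M06-2X/6-311+G(d,p)//B3LYP-D3(BJ)/def2-SVP raises the barrier, counted from the complex of the two partners, by 6.3 kcal/mol.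

The step ends at the product. The path shows a reaction energy of -50.1 kcal/mol in electronic energy between the minima at the two ends of the path at ωB97M-V/def2-TZVP//B3LYP-D3(BJ)/def2-SVP in the gas phase. It also shows a reaction energy of -53.0 kcal/mol in electronic energy between the minima at the two ends of the path at B3LYP-D3(BJ)/def2-SVP in the gas phase. The blind forecast of -55.0 kcal/mol for the reaction energy in electronic energy between the minima at the two ends of the path at ωB97M-V/def2-TZVP//B3LYP-D3(BJ)/def2-SVP in the gas phase was 4.9 kcal/mol too low.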